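`c1ccc([C:5]#[N+:1][S-:2])cc1.CC/[CH:8]=[CH:4]\C`

One group changes and nothing else: the ethyl group on C8 becomes a 3-furyl group. I write the ethyl reaction down: `c1ccc([C:5]#[N+:1][S-:2])cc1.CC/[CH:8]=[CH:4]\C>>CC[C@H:8]1[C:5](c2ccccc2)=[N:1][S:2][C@H:4]1C`. I write the 3-furyl reaction beside it: `c1ccc([C:5]#[N+:1][S-:2])cc1.C/[CH:4]=[CH:8]\c1ccoc1>>C[C@H:4]1[S:2][N:1]=[C:5](c2ccccc2)[C@H:8]1c1ccoc1`. Both members start from the same partner, `[S-:2][N+:1]#[C:5]c1ccccc1`. I read off the bonds. Two bonds form: C5-C8 and S2-C4. The product ring has five atoms. The changed group stands directly on C8, an atom that gains a bond. C4, its neighbour, gains a bond too and carries a methyl group in both members.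

I have my questions. What does the swap do to the barrier? Does C5-C8, at the changed carbon, look different at the transition state? Does S2-C4, one atom away from that carbon, look different too?

I start with the energy. Before any number I fix the convention: unless something else is named, barriers are counted from the separated molecules and given in electronic energy, in the gas phase, at ωB97M-V/def2-TZVP//B3LYP-D3(BJ)/def2-SVP. In the calculation, going from the ethyl member to the 3-furyl member lowers the barrier in electronic energy above the separated molecules at ωB97M-V/def2-TZVP//B3LYP-D3(BJ)/def2-SVP in the gas phase by 1.7 kcal/mol, from 11.2 kcal/mol to 9.5 kcal/mol.

Now I go to the transition states. I take C5-C8 up now, the bond at the changed carbon. In the optimised structures, C5-C8 at the transition state of the 3-furyl member, 2.21 Å, is shorter than that bond at the transition state of the ethyl member, 2.25 Å. Then I turn to the other new bond. The same structures have it that S2-C4 at the transition state of the ethyl member, 2.74 Å, is longer than that bond at the transition state of the 3-furyl member, 2.59 Å.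

Distances are settled, so I ask how far the bonds have come. I need the measure for that: bond orders are Wiberg bond orders in the IAO basis, at B3LYP-D3(BJ)/def2-SVP. As computed, the mean share of their change in bond order that the two forming bonds have made at the transition state of the 3-furyl member, 34%, is larger than that at the transition state of the ethyl member, 28%. I look inside the 3-furyl member next. There the calculation places the two bonds like this: at the transition state of the 3-furyl member, S2-C4 and C5-C8 are about equally far along. Where on the path do the two saddle points stand? By the calculation, the transition state is early in both members.

How evenly do the two bonds change? Computed for both members, the synchronicity at the transition state of the ethyl member, 0.94, and that at the transition state of the 3-furyl member, 0.95, are about the same. Where does the step end? At the far side of the path, the reaction energy in electronic energy between the separate, relaxed molecules of the two sides at ωB97M-V/def2-TZVP//B3LYP-D3(BJ)/def2-SVP in the gas phase for the ethyl member, -50.7 kcal/mol, and that for the 3-furyl member, -50.7 kcal/mol, are about the same.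

I have one question left. Does the barrier go along with the S2-C4 distance at the transition state?

In this pair the lower barrier in electronic energy above the separated molecules at ωB97M-V/def2-TZVP//B3LYP-D3(BJ)/def2-SVP in the gas phase goes with the shorter S2-C4 distance at the transition state.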